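A: Take the step as drawn: `C/[CH:8]=[CH:2]\[CH2:4][O:3]/[CH:1]=[CH:6]/C1CCC1>>C[C@H:8]([CH:2]=[CH2:4])[C@@H:6](C1CCC1)[CH:1]=[O:3]`. C6-C8 has to form and O3-C4 has to break.

B: That is one bond made and one lost. What happens to the two double bonds?

A: In the reactant they lie between C8 and C2 and between C1 and C6, with C4 and O3 linking them. C1-O3 rises to a double bond and C4-C2 rises to a double bond. C6-C1 drops to a single bond and C2-C8 drops to a single bond.

B: So what does the ether oxygen end up as?

A: O3 becomes the oxygen of an aldehyde, with C1 as its carbon. C2 and C4 end as a vinyl group on C8, with C4 as the methylene end.

B: Where do the substituents go?

A: The methyl group stays on C8 and the cyclobutyl group stays on C6. Each of these carbons bears one hydrogen in the reactant and takes on a new carbon neighbour, so each is a stereocentre in the product as drawn.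

B: And the double bonds at the start, how are they drawn?

A: The methyl group and C4 stand cis across the double bond between C8 and C2. O3 and the cyclobutyl group stand trans across the double bond between C1 and C6.

B: Does the four-membered ring take part?

A: It is a spectator: none of its bonds stands among those that change.

B: What shape do the reacting atoms take on the way across?

A: At the transition state C8, C2, C4, O3, C1 and C6 form a ring of six atoms, a chair.

B: How high is that pass?

A: No structure was relaxed in a solvent: each number there rests on single points at the gas-phase geometries and is set against the gas phase; energies are electronic, at B3LYP-D3(BJ)/def2-SVP, the barrier counted from the minimum at the reactant end of the path; 0.5 kcal/mol or less counts as about the same. The calculation finds a barrier of 24.8 kcal/mol in the gas phase.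

B: In the conductor-like model acetonitrile lowers the barrier by 1.2 kcal/mol and toluene lowers it by 0.6 kcal/mol.

A: In SMD acetonitrile lowers the barrier by 0.2 kcal/mol and toluene raises it by 0.3 kcal/mol: both count as about the same as in the gas phase.

B: For acetonitrile SMD leaves the barrier 1.0 kcal/mol above the conductor-like model's, the larger of the two gaps between the models.

A: Charges are IAO charges. The labelled atoms are C8, C2, C4, O3, C1 and C6, the chain of the reactant as drawn: at them C6-C8 forms, O3-C4 breaks, C1-O3 and C4-C2 rise to double bonds, and C6-C1 and C2-C8 drop to single bonds.

B: At the transition state the labelled atoms bear 0.19 e more charge, signs aside, than at the reactant end of the path.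

A: In every 100 steps computed alike whose labelled atoms bear over 0.10 e more charge, signs aside, at the transition state, acetonitrile in the conductor-like model lowers the barrier in 64, raises it in 16 and leaves it about the same in 20: this step belongs to the 64 with the lower barrier; in SMD acetonitrile leaves this step's barrier about the same.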